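Look at what the reacting atoms carry, and take the reaction as drawn: `C=CC[N+:2](=[CH2:9])[O-:6].C1[CH:8]=[CH:5]1>>C=CC[N:2]1[CH2:9][C@@H:8]2C[C@@H:5]2[O:6]1`. What sits on N2? Three things: O6, the methylene carbon C9 through a double bond, and an allyl group, joined through its own methylene carbon. C9 carries two hydrogens and nothing else. O6 carries only its negative formal charge, and N2 bears the matching positive one. Now the other partner, `[CH:5]1=[CH:8]C1`. What sits on C8 and C5? Each has one hydrogen, and the two are joined by a double bond. Each is also bonded to the same unlabelled methylene carbon, so C8, C5 and that carbon make a ring of three atoms. That molecule is cyclopropene, and it carries no other substituent.

As drawn, from left to right, this step is a 1,3-dipolar cycloaddition of a nitrone to an alkene.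

So what happens to these atoms? Two bonds form: C9-C8 closes at one end of the stretch C9, N2, O6, and O6-C5 closes at the other end. C9-N2 drops to a single bond, and C8-C5 drops to a single bond. No bond breaks as drawn, and N2-O6 is drawn single on both sides of the arrow.

What do you get? Read the product, `C=CC[N:2]1[CH2:9][C@@H:8]2C[C@@H:5]2[O:6]1`. N2, C9, C8, C5 and O6 now make a ring of five atoms, and that ring shares C8-C5 with the ring of three atoms. The formal charges on N2 and O6 are gone. N2 still bears the allyl group, whose double bond stands as it did in the reactant. C9 still has its two hydrogens, and C8 and C5 still have one each.

And the shape at the transition state? The reacting atoms form a ring of five atoms there, and the arrangement is endo. How far along its path does that saddle point lie, and where does it stand among its like?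

A bond's progress is the share made of its change in Wiberg bond order from end to end of the path; the energies, electronic, in the gas phase, at B3LYP-D3(BJ)/def2-SVP, count from the complex of the two partners. 7.2 kcal/mol is the barrier, -49.1 kcal/mol the reaction energy. The saddle point in numbers: C9-C8 2.26 Å (bond order 0.31) and O6-C5 2.22 Å (bond order 0.27). There the two forming bonds have come 28% of their way on the mean; in its class, 415 steps computed alike, the median is 39% and eight of ten lie between 30% and 42%: this step lies under the lower end of that span. Of these steps the half with a reaction energy of -20.9 kcal/mol or under has its saddle points at a median of 37%, the other half at 41%: in this class the bonds have come less far at the saddle points of the more downhill steps; this step is of the more downhill half. Beside two other classes computed alike, from the most downhill on, each with its median reaction energy and the median of how far the bonds have come at its saddle points: 149 steps of the kind a 1,3-dipolar cycloaddition of a nitrile imine to an alkyne: -107.9 kcal/mol, 15%; this step's own class, 415 steps: -20.9 kcal/mol, 39%; 73 steps of the kind a 1,5-shift of an acyl group between the two oxygens of an enol ester of a 1,3-dicarbonyl compound: +0.3 kcal/mol, 50%. A next step of this step's class has 9 points to allow for around the class's median: eight of ten or more of its steps keep within that; less far the more downhill that next step is.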